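Start with what is drawn: `Cl/[CH:2]=[CH:6]/[CH:9]=[CH2:4].Fc1ccc(C[CH:1]=[O:8])cc1>>Fc1ccc(C[C@H:1]2[C@@H:2](Cl)[CH:6]=[CH:9][CH2:4][O:8]2)cc1`. Chlorine sits on C2, at one end of the diene, and the other end, C4, is a methylene end with no substituent. The aldehyde carbon C1 carries a hydrogen and a methylene group that leads to a fluorine-bearing benzene ring, and O8 is its carbonyl oxygen. What has to change? Two bonds form, C2-C1 and C4-O8. C1-O8 drops to a single bond, C2-C6 drops to a single bond, and C9-C4 drops to a single bond, while C6-C9 rises to a double bond. The product has a six-membered ring that holds one oxygen, with chlorine and the side chain on the neighbouring ring atoms C2 and C1.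

The step drawn here, read from left to right, is a hetero-Diels-Alder reaction of a diene with a heterodienophile.

At the saddle point the reacting atoms form a ring of six atoms, and the shape is endo. That saddle point and the minima on both sides were optimised at B3LYP-D3(BJ)/def2-SVP, and every other level is a single point on those structures. Two things remain open. How high is the barrier, and how much of that number belongs to the choice of level? Here the level is B3LYP-D3(BJ)/def2-SVP in the gas phase, energies are told in electronic energy and a barrier is measured from the separated molecules, save where something else is named.

What, then, does the level of the optimisation itself say? The calculation finds a barrier of 16.1 kcal/mol above the separated molecules, in electronic energy at B3LYP-D3(BJ)/def2-SVP in the gas phase. A single point with another basis set yields a barrier of 21.9 kcal/mol above the separated molecules, in electronic energy at B3LYP-D3(BJ)/def2-TZVP//B3LYP-D3(BJ)/def2-SVP in the gas phase. A single point with another functional and another basis set yields a barrier of 19.5 kcal/mol above the separated molecules, in electronic energy at M06-2X/6-31G(d)//B3LYP-D3(BJ)/def2-SVP in the gas phase.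

The same question applies to the far end of the step: what separates the two sides? The optimisation level assigns the step a reaction energy that comes to -29.3 kcal/mol between the separate, relaxed molecules of the two sides, in electronic energy at B3LYP-D3(BJ)/def2-SVP in the gas phase. The single point with another basis set yields a reaction energy that comes to -21.4 kcal/mol between the separate, relaxed molecules of the two sides, in electronic energy at B3LYP-D3(BJ)/def2-TZVP//B3LYP-D3(BJ)/def2-SVP in the gas phase. The single point with another functional and another basis set yields a reaction energy that comes to -34.9 kcal/mol between the separate, relaxed molecules of the two sides, in electronic energy at M06-2X/6-31G(d)//B3LYP-D3(BJ)/def2-SVP in the gas phase.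

A careful reader still has to ask how large each shift in the barrier is, taken against the level of the optimisation. For the change of basis set, from B3LYP-D3(BJ)/def2-SVP to B3LYP-D3(BJ)/def2-TZVP//B3LYP-D3(BJ)/def2-SVP the barrier, counted from the separated molecules, rises by 5.8 kcal/mol; both barriers are in electronic energy in the gas phase. For the change of functional and basis set, from B3LYP-D3(BJ)/def2-SVP to M06-2X/6-31G(d)//B3LYP-D3(BJ)/def2-SVP the barrier, counted from the separated molecules, rises by 3.4 kcal/mol; both barriers are in electronic energy in the gas phase. Outside that comparison, ωB97M-V/def2-TZVP, which benchmarks usually find more accurate, gives this step a barrier of 23.6 kcal/mol and a reaction energy of -29.2 kcal/mol on the same geometries.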